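As drawn in `CO[C:3]1=[CH:6][C@H:11]2[C:2](=O)[O:1][C@@H:10]1[C:8](C)=[C:7]2Br>>CO[c:3]1[cH:6][cH:11][c:7](Br)[c:8](C)[cH:10]1.O=[C:2]=[O:1]`, the reactant holds a methoxy group on C3 and a methyl group on C8, the two carbons joined to C10. C11 has as its ring neighbours C7, which bears bromine, and C6, which bears hydrogen. C10 and C11 each carry one hydrogen. The carbons C3, C6, C11, C7, C8 and C10 make up a ring of six atoms, with a double bond between C3 and C6 and another between C7 and C8. A link of two atoms joins C10 and C11 across this ring: C11 is bonded to the carbonyl carbon C2, C2 to the oxygen O1, and O1 to C10. In the reaction, C11-C2 breaks and C10-O1 breaks. C2 departs with its carbonyl oxygen and with O1 as carbon dioxide, in which O1-C2 rises to a double bond. The ring of six carbons is now a benzene ring, and C10 and C11 each bear hydrogen as their one atom outside it.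

For this reaction's class there is a card (a summary in numbers, counted over reactions of one class), made from 47 reactions that we computed ourselves; as drawn, each is a retro-Diels-Alder loss of carbon dioxide from the bicyclic adduct of a 2-pyrone and an alkyne; these reactions all start from the adduct of 2-pyrone, or a 2-pyrone with one group at position 3, 4, 5 or 6, and a disubstituted alkyne; their size: 11 to 15 non-hydrogen atoms in all. All energies here are electronic, at ωB97M-V/def2-TZVP//B3LYP-D3(BJ)/def2-SVP in the gas phase, and a barrier is measured from the minimum at the reactant end of the path. The card's barriers: median 19.2 kcal/mol; eight in ten from 16.9 kcal/mol to 21.3 kcal/mol. How far the median of the others carries as an estimate, the members show: left out in turn and given it, they are missed by 1.9 kcal/mol on the mean; for 68% of them it lies within two kcal/mol. Estimated from the other members alone, this reaction's barrier is 19.2 kcal/mol. The calculation on this reaction itself puts the barrier at 23.1 kcal/mol. That lies over the upper end of the span of the card's middle eight tenths. 3.9 kcal/mol too low: so the estimate came out, a miss larger than the card's mean error of 1.9 kcal/mol. At the saddle point, C11-C2 measures 1.67 Å to 1.81 Å in eight of ten of the card's reactions, 1.73 Å by the card's estimate and 1.73 Å in the calculation; C10-O1 measures 1.88 Å to 1.96 Å in eight of ten of the card's reactions, 1.93 Å by the card's estimate and 1.96 Å in the calculation.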